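`C[S:9]Cc1ccccc1Cl.COC(=O)[CH2:5][Br:6]`

S9-C5 has to form and C5-Br6 has to break in this reaction: `C[S:9]Cc1ccccc1Cl.COC(=O)[CH2:5][Br:6]>>COC(=O)[CH2:5][S@@+:9](C)Cc1ccccc1Cl.[Br-:6]`. As drawn, from left to right, this step is a bimolecular alkylation of a sulfide by an alkyl halide to a sulfonium salt.

On the left stands the sulfide `C[S:9]Cc1ccccc1Cl`. Its sulfur, S9, carries two carbon groups: a methyl group and a benzyl group. The six-membered ring of that benzyl group has a chlorine on the ring carbon next to the one that bears the benzylic methylene. Beside it stands the alkyl halide `COC(=O)[CH2:5][Br:6]`. Its C5 is a methylene carbon, and apart from its hydrogens it has two neighbours: the carbon of the ester group and Br6.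

On the right, `COC(=O)[CH2:5][S@@+:9](C)Cc1ccccc1Cl` has S9 bonded to three carbons: the methyl carbon, the benzylic carbon and C5. S9 now bears a positive formal charge, and the structure is drawn with a fixed configuration at S9. C5 sits between S9 and the ester group. The other product is `[Br-:6]`, which is Br6 alone with a negative formal charge. Two neutral molecules on the left thus give a cation and an anion on the right. The methyl group, the chlorinated ring and the ester group bear no changing bond. C5 is the one atom that both changes touch: it exchanges Br6 for S9 as a neighbour.

Unless something else is named, an energy here is an electronic energy at B3LYP-D3(BJ)/ma-def2-SVP (with p functions on hydrogen) in a conductor-like polarizable continuum model of acetonitrile, and a barrier is counted from the complex of the two partners; the geometries were optimised in that medium too. By bond order is meant the Wiberg bond order in the IAO basis. The path has a single stage.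

The atoms to watch are S9, C5 and Br6. How long are S9-C5 and C5-Br6 at a point near the reactant end of the stretch, and what is the energy there? 2% into the stretch of the path in which the bonds change, the electronic energy at B3LYP-D3(BJ)/ma-def2-SVP (with p functions on hydrogen) in a conductor-like polarizable continuum model of acetonitrile stands at 3.3 kcal/mol above the complex of the two partners; S9-C5 is 2.91 Å long (bond order 0.06), C5-Br6 is 2.05 Å long (0.89).

Where does the transition state lie? The transition state lies at 48% of the stretch of the path in which the bonds change.

Is the transition state early, central or late? Judged by how far the bond changes have come at the transition state, 48% on average (under 40% early, over 60% late), the transition state is central; the per cent of the stretch says where it lies on the way, which is another measure.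

How high is the barrier? The calculation finds a barrier in electronic energy above the complex of the two partners at B3LYP-D3(BJ)/ma-def2-SVP (with p functions on hydrogen) in a conductor-like polarizable continuum model of acetonitrile that comes to 12.7 kcal/mol. Right beside it stands a barrier in electronic energy above the complex of the two partners at ωB97M-V/def2-TZVP//B3LYP-D3(BJ)/ma-def2-SVP (with p functions on hydrogen) in a conductor-like polarizable continuum model of acetonitrile that comes to 19.9 kcal/mol.

Now look again at S9, C5 and Br6. What do S9-C5 and C5-Br6 look like at a point beyond the transition state? 74% into the stretch of the path in which the bonds change, the electronic energy at B3LYP-D3(BJ)/ma-def2-SVP (with p functions on hydrogen) in a conductor-like polarizable continuum model of acetonitrile stands at 8.0 kcal/mol above the complex of the two partners; S9-C5 is 2.17 Å long (bond order 0.70), C5-Br6 is 2.76 Å long (0.17). At 74% of that stretch the path is not yet at its end: the energy there lies 15.1 kcal/mol above the minimum at the product end of the path. The step comes out with a reaction energy of -7.1 kcal/mol in electronic energy between the minima at the two ends of the path at B3LYP-D3(BJ)/ma-def2-SVP (with p functions on hydrogen) in a conductor-like polarizable continuum model of acetonitrile.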